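Question: for the step `C[C:5](O)([N:9]=[O:8])[C:6](=O)O>>C/[C:5](O)=[N+:9](/[O-:8])[C:6](=O)O`, how high is the barrier, how long are the two reacting bonds at the transition state, and where along the path does the transition state lie?

The forecaster pictured the step at once as a shift of a group between neighbours, with the carboxyl group expected to travel as a unit. The drawn structures carry that reading. In `C[C:5](O)([N:9]=[O:8])[C:6](=O)O` the carbon C5 bears a methyl group, a hydroxyl group, the nitroso nitrogen N9 and the carboxyl carbon C6. In `C/[C:5](O)=[N+:9](/[O-:8])[C:6](=O)O` the carboxyl carbon sits on nitrogen. C5-C6 breaks and C6-N9 forms. C5-N9 rises to a double bond, and N9-O8 drops to a single bond, with a formal positive charge on N9 and a formal negative charge on O8. C5, C6 and N9 are the three reacting atoms, and they make up a ring of three atoms at the transition state.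

The forecaster reasoned that a carbonyl carbon could bridge two atoms through its pi system. It reasoned that C6 would then hold partial bonds to C5 and to N9 alike. The hydroxyl oxygen was expected to steady the positive character that should develop at C5 as the carbon-carbon bond lengthens. The nitroso nitrogen was thought to be a willing partner for the arriving carbon. From this bridged arrangement the forecaster expected the two reacting distances to lie close to each other, with that of the forming bond guessed as the slightly longer one. The forecaster assumed that the product would be well stabilized, and it reasoned that this should hold the transition state in the middle of the path. On the cost, the forecaster argued that a migration through three centres should never be cheap, which is mistaken as a general rule, since such shifts in carbocations often have very low barriers. It reasoned that the carbon-carbon bond would have to be stretched substantially before the new bond to nitrogen could pay anything back. The forecaster still expected the climb to be surmountable.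

Now to what the calculation gives, geometry to begin with. The breaking bond starts from a C5-C6 distance of 1.55 Å at the reactant end of the path, and the new bond ends at a C6-N9 distance of 1.46 Å at the product end of the path. Between these ends, the saddle point shows 1.79 Å for C6-N9 and 1.96 Å for C5-C6 at the transition state. How far the bonds have changed needs a convention: bond orders are Wiberg bond orders in the IAO basis and charges are IAO charges, at B3LYP-D3(BJ)/def2-SVP. By that measure the calculation finds C6-N9 with a bond order of 0.46 at the transition state and C5-C6 with a bond order of 0.36. The two bonds outside the migration stand at C5-N9 with a bond order of 1.14 and N9-O8 with a bond order of 1.51. Expressed as progress, C6-N9 has made 49% of its change in bond order, and C5-C6 has made 60% of its change in bond order. On average, the two forming and breaking bonds have made 54% of their change in bond order on average, and the calculation assigns a synchronicity of 0.90 at the transition state. As for the course of the path, the path runs in one stage.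

The charge at C5 was part of the reasoning above. The calculation gives 0.25 e on C5 at the reactant end of the path and 0.31 e on C5 at the transition state. For the migrating carbon it gives 0.51 e on C6 at the reactant end of the path and 0.49 e on C6 at the transition state.

The energies remain, and here too a convention is needed: energies are given in electronic energy at ωB97M-V/def2-TZVP//B3LYP-D3(BJ)/def2-SVP in the gas phase, unless something else is named, and a barrier is counted from the minimum at the reactant end of the path. The calculation gives a 43.2 kcal/mol barrier in electronic energy above the minimum at the reactant end of the path at ωB97M-V/def2-TZVP//B3LYP-D3(BJ)/def2-SVP in the gas phase. Between reactant and product it gives a reaction energy of 6.9 kcal/mol in electronic energy between the minima at the two ends of the path at ωB97M-V/def2-TZVP//B3LYP-D3(BJ)/def2-SVP in the gas phase.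

The verdicts can then be taken item by item. On the height of the climb, the blind forecast of 32.0 kcal/mol for the barrier in electronic energy above the minimum at the reactant end of the path at ωB97M-V/def2-TZVP//B3LYP-D3(BJ)/def2-SVP in the gas phase came out 11.2 kcal/mol too low. On the forming bond, the blind forecast of 2.05 Å for C6-N9 at the transition state came out 0.26 Å too long. On the breaking bond, the forecast of 1.95 Å for C5-C6 came out 0.01 Å too short, which counts as a hit. On the place of the saddle point along the path, the blind forecast that the transition state would be central holds: the transition state is central.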